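Two bonds have to be made in `C[N+:3](=[CH2:4])[N-:9]C(=O)C(F)(F)F.C[C:7]#[C:6]CC#N>>C[N:3]1[CH2:4][C:6](CC#N)=[C:7](C)[N:9]1C(=O)C(F)(F)F`: C4-C6 and N9-C7. No bond is drawn as breaking. C4-N3 is a double bond on the left and drops to a single bond on the right, and C6-C7, a triple bond on the left, stands as a double bond on the right.

The partner `[CH2:4]=[N+:3](C)[N-:9]C(=O)C(F)(F)F` carries a methyl group on N3 and a trifluoroacetyl group on N9, with C4 as its methylene end; the formal plus charge sits on N3 and the formal minus charge on N9. The partner `C[C:7]#[C:6]CC#N` is an alkyne in which C7 bears a methyl group and C6 bears a cyanomethyl arm. The drawing pairs the methylene end C4 with C6, and N9 with C7.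

The product `C[C:7]1=[C:6](CC#N)[CH2:4][N:3](C)[N:9]1C(=O)C(F)(F)F` holds a five-membered ring with its two nitrogens side by side. Going round it, N3 is joined to C4, C4 to C6, C6 to C7, C7 to N9, and N9 back to N3. Each of these atoms keeps its substituent, so the ring double bond C6-C7 carries both the methyl group and the cyanomethyl arm. The formal charges of the left-hand drawing are gone, and the cyano group is drawn alike on both sides.

The step drawn here, read from left to right, is a 1,3-dipolar cycloaddition of an azomethine imine to an alkyne.

Two conventions apply to all that comes next. Unless something else is named, an energy here is an electronic energy at B3LYP-D3(BJ)/def2-SVP in the gas phase and a barrier is counted from the complex of the two partners. By bond order is meant the Wiberg bond order in the IAO basis, by charge the IAO charge.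

The atoms to look at are C4 and C6, then N9 and C7. Where on the path does the transition state lie?

The transition state comes at 31% of the stretch of the path in which the bonds change. At 31% of the stretch of the path in which the bonds change, the electronic energy at B3LYP-D3(BJ)/def2-SVP in the gas phase is 10.9 kcal/mol above the complex of the two partners, with C4-C6 at 2.25 Å (bond order 0.29), N9-C7 at 2.37 Å (0.20).

How high is the barrier at this point? The calculation gives a barrier of 10.9 kcal/mol above the complex of the two partners, in electronic energy at B3LYP-D3(BJ)/def2-SVP in the gas phase, beside a barrier of 13.4 kcal/mol above the complex of the two partners, in electronic energy at ωB97M-V/def2-TZVP//B3LYP-D3(BJ)/def2-SVP in the gas phase.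

How far have the two forming bonds come at the transition state? At the transition state the two forming bonds stand, on average, at 24% of their change in bond order; under 40% counts as early and over 60% as late, so it is early; the per cent of the stretch measures something else, the place on the way. The path has a single stage.

What lengths do C4-C6 and N9-C7 reach toward the close of the stretch? At 97% of the stretch of the path in which the bonds change, the electronic energy at B3LYP-D3(BJ)/def2-SVP in the gas phase is 40.2 kcal/mol below the complex of the two partners, with C4-C6 at 1.53 Å (bond order 0.97), N9-C7 at 1.55 Å (0.92).

The path goes on beyond the point at 97% of that stretch: the energy there is still 19.8 kcal/mol above the minimum at the product end of the path. The step has a reaction energy of -60.0 kcal/mol between the minima at the two ends of the path, in electronic energy at B3LYP-D3(BJ)/def2-SVP in the gas phase.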